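Notes to self on this step. Start at the reactant end of the path, where nothing has changed yet and there are two separate molecules: `CN(C)C(=O)[CH:5]=[N+:8]=[N-:7].C[C:1]#[C:2]Br>>CN(C)C(=O)[C@H:5]1[N:8]=[N:7][C:1](C)=[C:2]1Br`.

The step drawn here, read from left to right, is a 1,3-dipolar cycloaddition of a diazo compound to an alkyne.

Take the diazo compound, `CN(C)C(=O)[CH:5]=[N+:8]=[N-:7]`, atom by atom. Its carbon C5 bears one hydrogen and a dimethylamide group, attached through the carbonyl carbon, and C5 is doubly bonded to N8. N8 is the middle nitrogen of the diazo unit and bears the formal positive charge. N7 is the terminal nitrogen and bears the formal negative charge. The alkyne is `C[C:1]#[C:2]Br`. C1 and C2 are its two triple-bonded carbons: C1 bears a methyl group and C2 bears a bromine atom. The two ends of the alkyne therefore differ, and the drawn product tells me which end goes where.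

That product is `CN(C)C(=O)[C@H:5]1[N:8]=[N:7][C:1](C)=[C:2]1Br`. Read it from C5: this carbon is now bonded to C2, so the carbon with the dimethylamide group has joined the carbon with the bromine. N7 is now bonded to C1, so the terminal nitrogen has joined the carbon with the methyl group. Two bonds form, C5-C2 and N7-C1, and nothing breaks in the drawing: every atom of both molecules is still there in the product.

Now the bonds already present. C5-N8 drops to a single bond. C2-C1 goes from triple to double as drawn. The formal charges on N8 and N7 are gone from the product.

The product is a five-membered ring made of C5, N8, N7, C1 and C2. C5 is its saturated carbon, a stereocentre bearing hydrogen, the dimethylamide group, N8 and C2. The bromine remains on C2 and the methyl group remains on C1, and these two ring carbons are doubly bonded. The carbonyl group sits next to C5, and the amide nitrogen bears two methyl groups.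

Between the two ends lies the saddle point, where the reacting atoms form a ring of five atoms, and the amide's carbonyl group is s-cis to the reacting C5-N8 double bond. The path runs from there down to both ends. So, two questions to carry along: how far have C5-C2 and N7-C1 come at the saddle point, and where does this step stand among its like?

At B3LYP-D3(BJ)/def2-SVP in the gas phase: electronic energies, counted from the complex of the two partners; a bond's progress is the share made of its change in Wiberg bond order between the path's two ends.

24.0 kcal/mol is the barrier, -41.3 kcal/mol the reaction energy.

At the saddle point C5-C2 measures 2.25 Å (bond order 0.30) and N7-C1 measures 2.31 Å (bond order 0.25).

There the two forming bonds have come 26% of their way on the mean; in its class, 233 steps computed alike, the median is 27% and eight of ten lie between 23% and 30%: this step lies inside that span.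

Cut in two at their median reaction energy, -44.0 kcal/mol, these steps part so: the more downhill half has its saddle points at a median of 25%, the other half at 28%: in this class the bonds have come less far at the saddle points of the more downhill steps; this step is of the less downhill half.

From class to class: of the 87 classes computed alike, the third whose median reaction energies are the most downhill (-107.9 kcal/mol to -31.5 kcal/mol) has its classes' saddle points at a median of 27%, the middle third 39%, the third at the uphill end (-9.5 kcal/mol to +39.7 kcal/mol) 51%; this step's class, at -44.0 kcal/mol, is of the first third; for related steps textbooks know this direction, the more downhill the earlier the saddle point, as the Hammond postulate.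

On a next step of this step's class allow for 4 points to either side of the class's median: eight of ten or more of its steps lie within that; less far the more downhill that next step is.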